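For the step `N#Cc1cccc([C:9]2=[CH:6][CH2:8][N:3]=[N:4][CH2:2]2)c1>>N#Cc1cccc([C:9]([CH:6]=[CH2:8])=[CH2:2])c1.[N:3]#[N:4]`, how far along its path does the saddle point lie, and where does that stand among the steps of its class?

C8-N3 and C2-N4 are the two bonds that have to break, and no bond forms between atoms that were apart in the reactant; every other change is a change of order between atoms already bonded. The step drawn here, read from left to right, is a retro-Diels-Alder loss of dinitrogen from a 3,6-dihydropyridazine to a diene.

The reactant `N#Cc1cccc([C:9]2=[CH:6][CH2:8][N:3]=[N:4][CH2:2]2)c1` is a six-membered ring of four carbons and two adjacent nitrogens. Going round it from the nitrogens, N3 is bound to the methylene carbon C8, C8 to C6, C6 through the drawn double bond to C9, C9 to the methylene carbon C2, and C2 to N4. N3 and N4 share the second drawn double bond of the ring.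

When C8-N3 and C2-N4 break, the two nitrogens leave the ring as the dinitrogen `[N:3]#[N:4]`, and N4-N3 rises to a triple bond. The four carbons stay joined as the open chain C8, C6, C9, C2, which is the diene `[CH2:8]=[CH:6][C:9](=[CH2:2])c1cccc(C#N)c1`. In that chain C8-C6 rises to a double bond, C9-C2 rises to a double bond, and C6-C9 drops to a single bond.

The substituent of this step stands on C9: a benzene ring, attached directly to C9, with a cyano group in the meta position to that attachment. C9 is therefore the one ring carbon with no hydrogen. C6 carries one hydrogen and no other group. C8 and C2 each carry two hydrogens and no other group, and no group sits on N3 or N4.

The two breaking bonds differ as drawn in their neighbours: C2 is attached to C9, the carbon bearing the benzene ring, whereas C8 is attached to C6, the carbon bearing a hydrogen. In the diene the benzene ring stays on C9, an inner carbon of the chain, and C2 and C8 are the two methylene ends.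

A bond's progress is the share made of its change in Wiberg bond order from end to end of the path; the energies, electronic, in the gas phase, at B3LYP-D3(BJ)/def2-SVP, count from the minimum at the reactant end of the path. This step's barrier is 9.8 kcal/mol and its reaction energy -30.3 kcal/mol. The saddle point has C8-N3 at 1.88 Å (bond order 0.55) and C2-N4 at 1.79 Å (bond order 0.61). At the saddle point the two breaking bonds have come 39% of their way on the mean; its class, 274 steps computed alike, has a median of 38%, with eight of ten from 35% to 41%: this step lies inside that span. These steps split at their median reaction energy, -31.5 kcal/mol: the more downhill half has its saddle points at a median of 38%, the other half at 39%: in this class the two halves do not part clearly; this step is of the less downhill half. Taken class by class, 87 classes computed alike: the classes' saddle points lie at a median of 27% in the third with the most downhill median reaction energies (-107.9 kcal/mol to -31.5 kcal/mol), 39% in the middle third, 51% in the third at the uphill end (-9.5 kcal/mol to +39.7 kcal/mol); this step's class, at -31.5 kcal/mol, belongs to the first third; for related steps textbooks know this direction, the more downhill the earlier the saddle point, as the Hammond postulate. With the geometries unchanged, a better level, ωB97M-V/def2-TZVP, gives this step a reaction energy of -35.5 kcal/mol. At ωB97M-V/def2-TZVP the median reaction energy for this step's class would be about -36 kcal/mol in place of -31.5 kcal/mol.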